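Take the drawing first: `C/[N+:5]([CH2-:4])=[CH:3]/[C:6](C)=O.C/[CH:7]=[CH:9]/C=O>>C[N:5]1[CH2:4][C@H:9](C=O)[C@@H:7](C)[C@@H:3]1[C:6](C)=O`. An acetyl group sits on C3, and C3 is joined to N5, which carries a methyl group and the positive charge. C4 is a methylene end with the negative charge. On the alkene, C7 bears a methyl group and C9 bears a formyl group. Two bonds must form, C3-C7 and C4-C9, and both C3-N5 and C7-C9 drop to single bonds. The drawn product holds a five-membered ring.

The step drawn here, read from left to right, is a 1,3-dipolar cycloaddition of an azomethine ylide to an alkene.

What should the drawing alone lead one to think? The forecaster reasoned that the acetyl group on C3 would delocalize the negative charge of the ylide and would raise the barrier. The forecaster reasoned that the join of C4 to C9 would be the electronically less favourable orientation and would push the barrier up further. The forecaster judged that a small energy gap to the alkene would keep the barrier below that of two neutral partners. The forecaster expected the gain of two sigma bonds to carry the step downhill. The forecaster reasoned that the lost conjugation of the ylide with the acetyl group would subtract from that gain.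

Before any number, what exactly is being counted? Here the level is ωB97M-V/def2-TZVP//B3LYP-D3(BJ)/def2-SVP in the gas phase, energies are told in electronic energy and a barrier is measured from the separated molecules, save where something else is named. This step's numbers are for its exo transition state. For this step the calculation gives a 2.7 kcal/mol barrier in electronic energy above the separated molecules at ωB97M-V/def2-TZVP//B3LYP-D3(BJ)/def2-SVP in the gas phase. As for the height of the climb, the blind forecast of 12.0 kcal/mol for the barrier in electronic energy above the separated molecules at ωB97M-V/def2-TZVP//B3LYP-D3(BJ)/def2-SVP in the gas phase came out 9.3 kcal/mol too high.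

Is that the whole climb once the molecules vibrate? With the zero-point term there stands a 4.3 kcal/mol barrier in electronic energy with zero-point energy above the separated molecules at ωB97M-V/def2-TZVP//B3LYP-D3(BJ)/def2-SVP in the gas phase. Enthalpy comes next, with a 3.7 kcal/mol barrier in enthalpy above the separated molecules at ωB97M-V/def2-TZVP//B3LYP-D3(BJ)/def2-SVP in the gas phase. And free energy? Here the climb comes out as a 17.3 kcal/mol barrier in free energy (harmonic, 1 atm) above the separated molecules at ωB97M-V/def2-TZVP//B3LYP-D3(BJ)/def2-SVP in the gas phase. Treating the low modes after Grimme leaves a 17.8 kcal/mol barrier in free energy (low modes after Grimme, 1 atm) above the separated molecules at ωB97M-V/def2-TZVP//B3LYP-D3(BJ)/def2-SVP in the gas phase.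

One more choice hides in a free energy. A standard state is the reference to which a free energy refers, and for dissolved molecules that reference is a fixed concentration of each species, where a gas is referred to a fixed pressure. The concentration reference brings a 15.9 kcal/mol barrier in free energy (low modes after Grimme, 1 M) above the separated molecules at ωB97M-V/def2-TZVP//B3LYP-D3(BJ)/def2-SVP in the gas phase. Its harmonic counterpart is a 15.4 kcal/mol barrier in free energy (harmonic, 1 M) above the separated molecules at ωB97M-V/def2-TZVP//B3LYP-D3(BJ)/def2-SVP in the gas phase.

Are the separated molecules the only place to start the count? The two partners also form a complex, and from it the climb is a 10.9 kcal/mol barrier in electronic energy above the complex of the two partners at ωB97M-V/def2-TZVP//B3LYP-D3(BJ)/def2-SVP in the gas phase. With the low modes after Grimme, that same zero carries a 12.8 kcal/mol barrier in free energy (low modes after Grimme, 1 atm) above the complex of the two partners at ωB97M-V/def2-TZVP//B3LYP-D3(BJ)/def2-SVP in the gas phase.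

Where does the step lead? The step has a -53.4 kcal/mol reaction energy in electronic energy between the separate, relaxed molecules of the two sides at ωB97M-V/def2-TZVP//B3LYP-D3(BJ)/def2-SVP in the gas phase. The blind forecast of -36.0 kcal/mol for the reaction energy in electronic energy between the separate, relaxed molecules of the two sides at ωB97M-V/def2-TZVP//B3LYP-D3(BJ)/def2-SVP in the gas phase came out 17.4 kcal/mol too high. Its path has a -39.4 kcal/mol reaction energy in electronic energy between the minima at the two ends of the path at ωB97M-V/def2-TZVP//B3LYP-D3(BJ)/def2-SVP in the gas phase. The same step also has a -30.1 kcal/mol reaction energy in electronic energy between the minima at the two ends of the path at B3LYP-D3(BJ)/def2-SVP in the gas phase.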